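Bonds to make and break in `CC[C:2]#[N+:4][CH2-:7].CN(C)[C:6]#[N:3]>>CC[C:2]1=[N:4][CH2:7][N:3]=[C:6]1N(C)C`: C2-C6 and C7-N3 are made, and none is broken. As drawn, from left to right, this step is a 1,3-dipolar cycloaddition of a nitrile ylide to a nitrile. Left side first. In the ylide, C2 carries an ethyl group and is triple-bonded to N4, which bears the formal plus charge. N4 is singly bonded to the methylene end, C7, which bears the formal minus charge. In the nitrile, C6 is triple-bonded to N3 and also carries a dimethylamino group through its nitrogen. Right side: one neutral molecule, a five-membered ring. Its ring atoms run C2, N4, C7, N3, C6 and back to C2. The new C2-C6 bond joins the ethyl-bearing carbon to the amino-bearing carbon, and the new C7-N3 bond joins the methylene carbon to the nitrile nitrogen. C6-N3 is triple in the nitrile and a double bond in the ring. The ylide's carbon-nitrogen triple bond also appears as a double bond in the ring. The ethyl and dimethylamino groups stand on neighbouring ring carbons, and neither of these carbons bears a hydrogen. C7, with its two hydrogens, is the one ring atom bonded to both ring nitrogens. N4 and C7 carry no formal charge in the product. Electronic energies in the gas phase are used throughout; by reaction energy is meant the difference between the separate, relaxed molecules of the two sides; both levels are run on one set of geometries, from B3LYP-D3(BJ)/def2-SVP. From M06-2X/def2-TZVP to ωB97M-V/def2-TZVP this step's reaction energy goes from -68.4 kcal/mol to -72.5 kcal/mol, a shift of -4.1 kcal/mol. Over 39 counted steps of this class, the median shift is -3.8 kcal/mol and eight of ten fall between -4.1 kcal/mol and -3.3 kcal/mol; this step, one of those counted, lies at the lower end of that span. For a further step of this class, the class's rule gives that step's reaction energy at ωB97M-V/def2-TZVP as the one at M06-2X/def2-TZVP less 3.8 kcal/mol, give or take 0.5 kcal/mol (how far that span reaches from its median); what the margin covers is the shift's spread among the counted steps, not the error of either level. For this step the rule yields -68.4 kcal/mol less 3.8 kcal/mol, that is -72.2 kcal/mol, where ωB97M-V/def2-TZVP gives -72.5 kcal/mol; the two values lie 0.3 kcal/mol apart, inside the margin.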